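The forecaster saw the structures, the bonds that change, the level, the medium and what was asked, and it saw no number of the calculation. The reaction as drawn is `C[Si](C)(C)[C:10](=[O:9])[CH:8]=[C:1]=[O:3].CO[C:7]#[CH:5]>>CO[c:7]1[o:9][c:10]([Si](C)(C)C)[cH:8][c:1](=[O:3])[cH:5]1`. As drawn, from left to right, this step is a [4+2] cycloaddition of an alpha-oxoketene with an alkyne to a 4H-pyran-4-one. Partner A is `C[Si](C)(C)[C:10](=[O:9])[CH:8]=[C:1]=[O:3]`, which bears C1, O3, C8, O9 and C10, and partner B is `[CH:5]#[C:7]OC`, which bears C5 and C7.

In partner A, C10 carries the trimethylsilyl group and the carbonyl oxygen O9, C8 joins C10 to C1, and C1 has its double bond to O3. In partner B, C7 carries the methoxy group and a triple bond to C5, and C5 carries the one hydrogen. The two bonds that form are O9-C7 and C1-C5. The product has a six-membered ring with one ring oxygen. The silyl group and the methoxy group stand on the two ring carbons beside that oxygen, and a carbonyl group stands on the ring carbon opposite it. Round the ring, O9 is bonded to C10, C10 to C8, C8 to C1, C1 to C5, C5 to C7 and C7 to O9.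

From these structures the forecaster reasoned that the central ketene carbon C1 should be the most electrophilic site of partner A. The forecaster argued that the methoxy group on C7 should push electron density onto C5, and that C7 should stay relatively positive. It expected C5 to attack C1, while it expected the lone pair of O9 to reach C7 only at the end. C1-C5 should therefore be well advanced at the transition state, whereas O9-C7 should still be long. The forecaster expected an early transition state on a strongly exothermic path because only one bond should then be partly made. The forecaster judged that a ketene should react easily with such an alkyne, and that the climb from the complex of the two partners should be easy.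

The transition state in the calculation has a single imaginary frequency of 262i cm-1. The optimised structure has C1-C5 at 2.12 Å at the transition state, and the forecast of 2.10 Å for C1-C5 came out 0.02 Å too short, which counts as a hit. The same structure places O9-C7 at 2.63 Å; the forecast of 2.75 Å for O9-C7 came out 0.12 Å too long, which counts as a hit. Those two bonds then reach C1-C5 at 1.46 Å at the product end of the path and O9-C7 at 1.35 Å.

How far have the bonds come at the saddle point? By bond order is meant the Wiberg bond order in the IAO basis, by charge the IAO charge, at B3LYP-D3(BJ)/def2-SVP. The saddle point carries a bond order of 0.30 for C1-C5 at the transition state and a bond order of 0.03 for O9-C7. In these terms, C1-C5 has made 27% of its change in bond order, and O9-C7 has made 3% of its change in bond order. On average the two forming bonds stand at 15% of their change in bond order. The blind forecast that the transition state would be early holds: this is an early transition state. At the transition state, O9-C7 is less advanced than C1-C5, and along the path the bonds change in one stage. Of the stretching of the two forming bonds in the imaginary mode, C1-C5 makes up 95%.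

Among the bonds already in place, the structure has a bond order of 1.20 for C10-C8 at the transition state, a bond order of 1.65 for O9-C10 and a bond order of 1.46 for C8-C1. The remaining two stand with a bond order of 2.41 for C7-C5 and a bond order of 1.95 for C1-O3. Between the partners, partner A has taken up 0.22 e of charge at the transition state, and partner B has given up 0.22 e of charge at the transition state.

Energies come next. Barriers are counted from the complex of the two partners; unless something else is named they are given in electronic energy, in the gas phase, at ωB97M-V/def2-TZVP//B3LYP-D3(BJ)/def2-SVP. Among the frontier orbitals, partner A has the LUMO of partner A at -1.6 eV at B3LYP-D3(BJ)/def2-SVP. Partner B has the HOMO of partner B at -6.6 eV at B3LYP-D3(BJ)/def2-SVP. The gap from the HOMO of partner B to the LUMO of partner A at B3LYP-D3(BJ)/def2-SVP, 5.1 eV, is smaller than the gap from the HOMO of partner A to the LUMO of partner B at B3LYP-D3(BJ)/def2-SVP, 7.6 eV.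

In the breakdown of the climb, the 16.2 kcal/mol of electronic energy to distort partner A, the 5.4 kcal/mol of electronic energy to distort partner B and the electronic interaction energy of -18.5 kcal/mol between them add up to the barrier of 3.1 kcal/mol in electronic energy above the separated molecules at B3LYP-D3(BJ)/def2-SVP in the gas phase. Over the whole step the calculation gives a reaction energy of -67.9 kcal/mol in electronic energy between the minima at the two ends of the path at ωB97M-V/def2-TZVP//B3LYP-D3(BJ)/def2-SVP in the gas phase. The climb from the complex comes to a 17.2 kcal/mol barrier in electronic energy above the complex of the two partners at ωB97M-V/def2-TZVP//B3LYP-D3(BJ)/def2-SVP in the gas phase. The blind forecast of 13.0 kcal/mol for the barrier in electronic energy above the complex of the two partners at ωB97M-V/def2-TZVP//B3LYP-D3(BJ)/def2-SVP in the gas phase came out 4.2 kcal/mol too low.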